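`O=[c:5]1[o:6][n:9][c:4]([CH2:7]c2cc(F)cc(F)c2)[o:3]1`

As drawn, the ring carbon C4 of the reactant carries a methylene group, C7, and C7 in turn carries a phenyl ring with a fluorine at each of its two meta positions: `O=[c:5]1[o:6][n:9][c:4]([CH2:7]c2cc(F)cc(F)c2)[o:3]1>>O=[C:5]=[O:6].Fc1cc(F)cc([CH2:7][N:9]=[C:4]=[O:3])c1`. As drawn, from left to right, this step is a loss of carbon dioxide from a dioxazolone to an isocyanate (the Lossen type). The reactant `O=[c:5]1[o:6][n:9][c:4]([CH2:7]c2cc(F)cc(F)c2)[o:3]1` is a five-membered ring of two carbons, two oxygens and one nitrogen. Within that ring, C4 is bonded to O3 and is drawn with a double bond to N9. N9 bears no substituent and is bonded on its other side to O6. C5 stands between O6 and O3 and holds a carbonyl oxygen outside the ring. The product side consists of two separate molecules. One is carbon dioxide, `O=[C:5]=[O:6]`, built from C5, its carbonyl oxygen and O6. The other is the isocyanate `[O:3]=[C:4]=[N:9][CH2:7]c1cc(F)cc(F)c1`, whose chain runs from the fluorinated phenyl ring through C7 to N9, then on to C4 and O3. The new bond on the product side is C7-N9, which joins the methylene carbon to the nitrogen. C7-C4 breaks, and C7, with its two hydrogens and its phenyl ring, passes from C4 to N9. N9-O6 breaks, which parts the nitrogen from the oxygen of the carbon dioxide. C5-O3 breaks as well, and the drawn ring is gone. O6-C5 rises to a double bond, and C4-O3 rises to a double bond. In the isocyanate, C4 is bonded to N9 and O3 alone. Electronic energies in the gas phase are used throughout; one set of geometries, optimised at B3LYP-D3(BJ)/def2-SVP, serves both levels; a reaction energy is the difference between the separate, relaxed molecules of the two sides. From B3LYP-D3(BJ)/def2-SVP to B3LYP-D3(BJ)/def2-TZVP this step's reaction energy goes from -39.1 kcal/mol to -43.0 kcal/mol; the shift is -3.9 kcal/mol. Within the class, over 256 counted steps, shifts run from -4.5 kcal/mol to -3.5 kcal/mol in eight cases of ten, with a median of -3.9 kcal/mol; among those counted, this step lies inside that span. For a further step of this class, the reaction energy at B3LYP-D3(BJ)/def2-TZVP is estimated as the one at B3LYP-D3(BJ)/def2-SVP less 3.9 kcal/mol, allowing 0.6 kcal/mol (how far that span reaches from its median); that margin is on the change of level alone. On this step -39.1 kcal/mol less 3.9 kcal/mol gives -43.0 kcal/mol, which is the value computed at B3LYP-D3(BJ)/def2-TZVP to the tenth.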